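Which bonds are made and which are lost in `O=[C:5]=[CH2:2].CCC=[C:8]=[O:3]>>CC/C=[C:8]1/[CH2:2][C:5](=O)[O:3]1`, and how does this step stand within its class? As drawn, from left to right, this step is a [2+2] cycloaddition of two ketenes to a 4-alkylidene beta-lactone (the diketene type).

Two single bonds form, C2-C8 and C5-O3. The bonds that give way are double bonds: C2-C5 drops to a single bond, and C8-O3 drops to a single bond. The left side holds two molecules: the parent ketene, with C2 as its methylene carbon and C5 as its central carbon, and ethylketene, with C8 as its central carbon and O3 as its oxygen. The right side holds one molecule, a lactone with a four-membered ring. At C5 stands the carbonyl oxygen of the lactone. At C8 stands an exocyclic double bond to a carbon that bears an ethyl group and one hydrogen. At C2 stand two hydrogens.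

Electronic energies in the gas phase are used throughout; each reaction energy is taken between the separate, relaxed molecules of the two sides; both levels are run on one set of geometries, from B3LYP-D3(BJ)/def2-SVP. From B3LYP-D3(BJ)/def2-SVP to B3LYP-D3(BJ)/def2-TZVP this step's reaction energy goes from -29.1 kcal/mol to -22.9 kcal/mol, a shift of +6.2 kcal/mol. For this class (134 counted steps), shifts run from +5.9 kcal/mol to +7.2 kcal/mol in eight cases of ten, with a median of +6.4 kcal/mol; this step is not among those counted; it lies inside that span. Given a further step of the class, the class's rule gives its reaction energy at B3LYP-D3(BJ)/def2-TZVP as the one at B3LYP-D3(BJ)/def2-SVP plus 6.4 kcal/mol, allowing 0.8 kcal/mol, as far as that span reaches from the median; that margin is on the change of level alone. For this step the rule yields -29.1 kcal/mol plus 6.4 kcal/mol, that is -22.7 kcal/mol, where B3LYP-D3(BJ)/def2-TZVP gives -22.9 kcal/mol, a gap of 0.2 kcal/mol, inside the margin. B3LYP-D3(BJ)/def2-TZVP puts this step's reaction energy too high: on the same geometries ωB97M-V/def2-TZVP gives -28.9 kcal/mol.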